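How does this reaction go, bond by bond, and how high is its barrier: `N#CC[C:2](CC#N)=[S+:1][O-:6].FC(F)(F)[C:5]#[CH:8]>>N#CC[C:2]1(CC#N)[S:1][O:6][C:5](C(F)(F)F)=[CH:8]1`?

Let us take it slowly and start with the bonds that have to be made and broken. Two bonds form: C2-C8 and O6-C5. No bond breaks outright: every atom keeps its drawn neighbours. C2-S1 drops to a single bond. C8-C5 drops to a double bond, from the triple bond drawn. S1-O6 is drawn as a single line on both sides.

A good habit is to read the drawing carefully before touching any number. In the left-hand molecule, `N#CC[C:2](CC#N)=[S+:1][O-:6]`, C2 carries two cyanomethyl groups and is double-bonded to S1. S1 carries a formal positive charge, and O6, bonded to S1, carries a formal negative charge. In the other molecule, `FC(F)(F)[C:5]#[CH:8]`, C5 carries the trifluoromethyl group and C8 carries the hydrogen.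

Now trace the links around the atoms. C2 is joined to S1 and S1 to O6; the new bonds tie O6 to C5 and C2 to C8, and C5 is joined to C8, so a ring closes. You can count it in the product, `N#CC[C:2]1(CC#N)[S:1][O:6][C:5](C(F)(F)F)=[CH:8]1`: its five ring members are C2, S1, O6, C5 and C8. There C2 has four single bonds, to S1, to C8 and to the two cyanomethyl groups. C5 keeps the trifluoromethyl group, and C8 keeps its hydrogen.

As drawn, from left to right, this step is a 1,3-dipolar cycloaddition of a sulfine (a thiocarbonyl oxide) to an alkyne.

When we come to the bonds, the bond orders are of Wiberg's kind, in the IAO basis and the charges are IAO charges.

That leaves what the drawing cannot tell you. How high is the barrier? Where on the path does the transition state lie? Do C2-C8 and O6-C5 change together or one after the other? How many stages does the path have?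

Now to the energies: energies are given in electronic energy at B3LYP-D3(BJ)/def2-SVP in the gas phase, unless something else is named, and a barrier is counted from the complex of the two partners.

Follow the path from the reactant end, and keep your eye on the two distances and the two bond orders of the new bonds. At 24% of the stretch of the path in which the bonds change the electronic energy at B3LYP-D3(BJ)/def2-SVP in the gas phase is 16.4 kcal/mol above the complex of the two partners, with C2-C8 at 2.43 Å (bond order 0.17), O6-C5 at 2.29 Å (0.15).

Next, look for the top of the path. The transition state comes at 38% of the stretch of the path in which the bonds change. Judged by how far the bond changes have come, the transition state is early. This saddle point presents a barrier in electronic energy above the complex of the two partners at B3LYP-D3(BJ)/def2-SVP in the gas phase that comes to 18.8 kcal/mol. Beside it stands a barrier in electronic energy above the complex of the two partners at ωB97M-V/def2-TZVP//B3LYP-D3(BJ)/def2-SVP in the gas phase that comes to 25.8 kcal/mol.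

Now take the two new bonds one at a time, and ask where each reaches the middle of its change. C2-C8 reaches half of its change at 49% of the stretch of the path in which the bonds change, and O6-C5 reaches half of its change at 56% of that stretch.

And the number of stages? The path has a single stage.

Go on along the path, and look once more at the same two distances and bond orders. At 76% of the stretch of the path in which the bonds change the electronic energy at B3LYP-D3(BJ)/def2-SVP in the gas phase is 11.1 kcal/mol below the complex of the two partners, with C2-C8 at 1.81 Å (bond order 0.85), O6-C5 at 1.68 Å (0.82). At 76% of that stretch the path is not yet at its end: the energy there lies 48.8 kcal/mol above the minimum at the product end of the path. The step as a whole has a reaction energy in electronic energy between the minima at the two ends of the path at B3LYP-D3(BJ)/def2-SVP in the gas phase that comes to -59.9 kcal/mol. The def2-SVP basis is too small for the bonds of oxidised sulfur. This step's reaction energy is better taken from ωB97M-V/def2-TZVP, which on the same geometries gives -51.5 kcal/mol.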